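`C[C:2]#[N+:6][O-:7].CO/[CH:1]=[CH:8]/[N+](=O)[O-]`

Which bonds have to be made and broken at C2, C8, O7 and C1 in `C[C:2]#[N+:6][O-:7].CO/[CH:1]=[CH:8]/[N+](=O)[O-]>>CO[C@H:1]1[O:7][N:6]=[C:2](C)[C@@H:8]1[N+](=O)[O-]`?

The step drawn here, read from left to right, is a 1,3-dipolar cycloaddition of a nitrile oxide to an alkene.

Let us take it atom by atom. Two bonds are new on the product side: C2-C8 and O7-C1. Nothing is broken outright, as every atom keeps its partners. What is lost is bond multiplicity: C8-C1 drops to a single bond, and C2-N6, a triple bond on the left, is a double bond on the right.

The left side holds two molecules. `C[C:2]#[N+:6][O-:7]` is the nitrile oxide, a chain of C2, N6 and O7 with a formal positive charge on N6, a formal negative charge on O7 and a methyl group on C2. `CO/[CH:1]=[CH:8]/[N+](=O)[O-]` is the alkene, with its double bond between C1 and C8. C1 carries a methoxy group and one hydrogen, C8 a nitro group and one hydrogen, and the two groups are drawn trans across the double bond.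

The right side holds one molecule, `CO[C@H:1]1[O:7][N:6]=[C:2](C)[C@@H:8]1[N+](=O)[O-]`, a five-membered ring with an oxygen and a nitrogen as neighbours. C1 now bears two oxygens, O7 and that of the methoxy group. N6 and O7 carry no formal charge on this side. C1 and C8 are both stereocentres, each drawn with a defined configuration.

A reaction energy is the difference between the separate, relaxed molecules of the two sides; electronic energies in the gas phase are used throughout; the geometries come from B3LYP-D3(BJ)/def2-SVP and stay the same at both levels.

The reaction energy of this step is -40.5 kcal/mol at B3LYP-D3(BJ)/def2-SVP, -35.9 kcal/mol at B3LYP-D3(BJ)/def2-TZVP: the reaction energy shifts by +4.6 kcal/mol.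

For this class (1,539 counted steps), the median shift is +4.4 kcal/mol, with eight of ten between +3.3 kcal/mol and +5.6 kcal/mol; among those counted, this step lies inside that span.

For a further step of this class, add 4.4 kcal/mol to the value at B3LYP-D3(BJ)/def2-SVP, and the result estimates its reaction energy at B3LYP-D3(BJ)/def2-TZVP, give or take 1.2 kcal/mol (how far the span above reaches from its median); what the margin covers is the shift's spread among the counted steps, not the error of either level.

Applied to this step, the rule turns -40.5 kcal/mol into -36.1 kcal/mol (plus 4.4 kcal/mol), where B3LYP-D3(BJ)/def2-TZVP gives -35.9 kcal/mol, 0.2 kcal/mol away, inside the margin. This step's reaction energy is better taken from ωB97M-V/def2-TZVP, which on the same geometries gives -47.9 kcal/mol.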